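`O[c+]1[n-][c:2](O)[cH:10][nH:9]1>>OC1=N[C@H:2](O)[C-:10]=[NH+:9]1` is the first reaction and `C[C@@H:7](CC=O)[C:5]#[N:1]>>C[C@@H:7](CC=O)[N+:1]#[C-:5]` is the second reaction. Both turn a single molecule into an isomer of itself.

Start with the first reaction. What goes in is `O[c+]1[n-][c:2](O)[cH:10][nH:9]1`. It is a five-membered ring made of three carbons and two nitrogens, with a hydroxyl group on two of the carbons. The drawing puts a formal positive charge on the hydroxyl-bearing carbon that lies between the two nitrogens, and a formal negative charge on the nitrogen that has no hydrogen. The named atoms sit on the other side of the ring. C2 carries the other hydroxyl group, C10 next to it carries H10, and N9 next to C10 carries a hydrogen of its own.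

What happens is a hop of one hydrogen to the neighbouring carbon. C10-H10 breaks and C2-H10 forms. In the drawings C2-C10 drops to a single bond and C10-N9 rises to a double bond. The product is `OC1=N[C@H:2](O)[C-:10]=[NH+:9]1`. C2 now has four single bonds, to its hydroxyl oxygen, to the former H10, to a ring nitrogen and to C10, and it is a stereocentre that was not there at the start. C10 is left with no hydrogen and a formal negative charge, and N9, still bearing its hydrogen, takes the formal positive charge. The old pair of charges on the far side of the ring is gone from the drawing, and a carbon-nitrogen double bond stands there in its place. Three of the four named atoms form a ring at the transition state, and a bond that changes lies outside it. How high is the barrier for this hop?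

All barriers here stand at ωB97M-V/def2-TZVP on geometries from B3LYP-D3(BJ)/def2-SVP in the gas phase; each barrier is counted from the minimum at the reactant end of the path. Temperature 298.15 K; zero-point and thermal terms from the frequencies at B3LYP-D3(BJ)/def2-SVP. For the first reaction, in kcal/mol: 60.5 in electronic energy, 58.0 with zero-point energy, 57.8 as an enthalpy, 58.2 as a free energy (harmonic, 1 atm), 58.2 as a free energy (low modes after Grimme, 1 M).

Now the second reaction. What goes in is `C[C@@H:7](CC=O)[C:5]#[N:1]`. It is an open chain, and the drawing shows it free of formal charges. C7 is the branching carbon and a stereocentre: it holds a methyl group, a hydrogen, a methylene group that leads on to an aldehyde, and the cyano group, attached through C5. N1 is the outer end of that cyano group. C7-C5 breaks and C7-N1 forms. The two-atom unit turns round and is held by its other end. The product is `C[C@@H:7](CC=O)[N+:1]#[C-:5]`, an isocyanide. The triple bond inside the unit is drawn triple on both sides of the arrow. New at the end are the formal charges: positive on N1, negative on C5, which is now the free end. The methyl group, the methylene group and the aldehyde are drawn unchanged, and C7 stays a stereocentre. How high is the barrier here?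

For the second reaction, in kcal/mol: 57.0 in electronic energy, 55.0 with zero-point energy, 55.1 as an enthalpy, 55.0 as a free energy (harmonic, 1 atm), 55.0 as a free energy (low modes after Grimme, 1 M).

Read off the drawings, the two have things in common. In each, one bond is given up and one new bond is made within the same molecule, nothing is added and nothing is expelled, and the product carries a formal negative charge on a carbon and a formal positive charge on a nitrogen. They also differ in plenty. One happens in a ring with two hydroxyl groups, the other on an open chain with an aldehyde. One starts from a drawing with charges, the other from a drawing with none. In one the travelling group is a single atom, in the other a two-atom unit that swaps the end it is attached by. One makes a new stereocentre, the other keeps the one it had.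

On the count of molecules and the part of hydrogen, one or more of the bonds that form or break in the first reaction end at a hydrogen atom, in the second reaction none does; both start from one molecule and end as one. What does zero-point energy do to each barrier? In the calculation, zero-point energy shifts the first reaction's barrier by -2.5 kcal/mol and the second reaction's by -2.0 kcal/mol; 0.5 kcal/mol lies between the two steps, and the lower one is the first reaction's. And the step from enthalpy to free energy? Going from enthalpy to free energy (harmonic, 1 atm) moves the first reaction's barrier by +0.4 kcal/mol and the second's by -0.1 kcal/mol: about the same step in both. How do the two zero-point steps sit among other computed reactions of their kind? -2.5 kcal/mol is the first reaction's zero-point step; the 2,900 computed reactions from one molecule with a hydrogen among the atoms whose bonds form or break have a median of -3.7 kcal/mol, with the first tenth at -5.5 kcal/mol and the last at -2.6 kcal/mol: it lies above the last. Among its own kind, the second reaction's zero-point step, -2.0 kcal/mol, lies between the first and the last tenth of the 4,051 computed reactions from one molecule with no hydrogen among the atoms whose bonds form or break: median -1.8 kcal/mol, first and last tenth -3.3 kcal/mol and -0.8 kcal/mol. What of the standard state in the fifth kind of energy? A move of the standard state from 1 atm to 1 M changes neither free-energy barrier: one species goes in and one saddle point comes out in each reaction. Where does the gap between the two barriers stand? Set against each other, the first reaction's barrier less the second's is +3.5 kcal/mol in electronic energy and +3.2 kcal/mol in free energy (low modes after Grimme, 1 M): the gap moves by less than 1.0 kcal/mol. And how common is this order of the zero-point steps in such pairs? Here the zero-point step is the lower where a hydrogen is among the atoms whose bonds form or break, as in 81 of 100 pairs of this kind.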